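Let me begin with what the forecaster could see, and what it could not. It saw the structures, the bonds that change, the level and the medium, and it saw no number from the calculation. You get the same view, so look at the reaction as drawn: `C[C:1](O[CH2:8][C:4](C)(N)[OH:2])=[CH2:7]>>C[C:4](N)=[O:2].C[C:1]1([CH3:7])O[CH2:8]1`.

Read the reactant, `[CH2:7]=[C:1](C)O[CH2:8][C:4](C)(N)[OH:2]`, along its chain. C1 carries a methyl group and the ether oxygen, and a double bond ties it to the methylene C7. The ether oxygen leads on to the methylene C8, and C8 is joined to C4. C4 bears a methyl group, an amino group and the hydroxyl group made of O2 and H2.

Which bonds have to change? H2 leaves O2: H2-O2 breaks and C7-H2 forms, and C7 ends up as a methyl group. C8-C4 breaks and C1-C8 forms, closing a three-membered ring of C1, the ether oxygen and C8. C4-O2 rises to a double bond and C1-C7 drops to a single bond. Out come `C[C:4](N)=[O:2]` and `C[C:1]1([CH3:7])[CH2:8]O1`. At the transition state the reacting atoms form a ring of six atoms: C1, C7, H2, O2, C4 and C8.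

What would someone with only this in hand make of it? The forecaster reasoned that the hydrogen would have a long span to cross. It expected the closing of the new ring to place a further demand on the same transition state. The forecaster judged that these demands should put the barrier above ordinary pericyclic values. It reasoned that the gain from forming the amide should be set against the cost of the new three-membered ring. The overall energy change would then stay moderate, in the forecaster's view. The forecaster pictured C8-C4 as clearly stretched at the saddle point, and it pictured H2 roughly midway between O2 and C7. It concluded that the transition state would be central.

Now turn to the calculation. What does it find at the saddle point? There is a single imaginary frequency of 1197i cm-1, and the path has a single stage. What moves in that mode? Of the stretching of the four forming and breaking bonds in the imaginary mode, C7-H2 makes up 52%. Beside it, of the stretching of the four forming and breaking bonds in the imaginary mode, H2-O2 makes up 44%. For the carbon skeleton, of the stretching of the four forming and breaking bonds in the imaginary mode, C1-C8 makes up 2%, and of the stretching of the four forming and breaking bonds in the imaginary mode, C8-C4 makes up 2%.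

Next, the lengths. What does the bond that breaks in the skeleton look like? The optimised structures have C8-C4 at 1.55 Å at the reactant end of the path and C8-C4 at 2.20 Å at the transition state. The forecast of 2.10 Å for C8-C4 was 0.10 Å too short, which counts as a hit.

And the hydrogen in transit? On its old side you read H2-O2 at 0.97 Å at the reactant end of the path and H2-O2 at 1.15 Å at the transition state. On its new side stands C7-H2 at 1.45 Å. The forecast of 1.45 Å for C7-H2 was exactly right, which counts as a hit. That bond ends with C7-H2 at 1.10 Å at the product end of the path. For the ring closure you have C1-C8 at 1.89 Å at the transition state and C1-C8 at 1.47 Å at the product end of the path.

How high is the pass? What follows is electronic energy at M06-2X/def2-TZVP on geometries from B3LYP-D3(BJ)/def2-SVP in the gas phase wherever nothing else is named, with each barrier counted from the minimum at the reactant end of the path. Keeping the structures of the saddle point and of the minima on both sides as B3LYP-D3(BJ)/def2-SVP gave them, the barrier in electronic energy above the minimum at the reactant end of the path in the gas phase is 65.5 kcal/mol at B3LYP-D3(BJ)/def2-SVP, 71.2 kcal/mol at ωB97M-V/def2-TZVP and 70.6 kcal/mol at M06-2X/def2-TZVP. The blind forecast of 58.0 kcal/mol for the barrier in electronic energy above the minimum at the reactant end of the path at M06-2X/def2-TZVP//B3LYP-D3(BJ)/def2-SVP in the gas phase was 12.6 kcal/mol too low. The whole step comes with a -5.7 kcal/mol reaction energy in electronic energy between the minima at the two ends of the path at M06-2X/def2-TZVP//B3LYP-D3(BJ)/def2-SVP in the gas phase.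

One question remains: how far has each bond come at the saddle point? The bond orders are of Wiberg's kind, in the IAO basis and the charges are IAO charges, at B3LYP-D3(BJ)/def2-SVP. The bond order of H2-O2 at the transition state, 0.50, is larger than that of C8-C4, 0.39, and the bond order of C7-H2 at the transition state, 0.35, is smaller than that of C1-C8, 0.42. The two bonds that change their order stand at a C4-O2 bond order of 1.27 at the transition state and a C1-C7 bond order of 1.37.

Look also at the two carbons of the bond that breaks. One has -0.07 e on C8 at the reactant end of the path and -0.21 e on C8 at the transition state. Its partner has 0.33 e on C4 at the reactant end of the path and 0.39 e on C4 at the transition state.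

Now put the bond orders on a common scale. H2-O2 has made 41% of its change in bond order, and C7-H2 has made 36% of its change in bond order. At the transition state, H2-O2 and C7-H2 are about equally far along. For the ring closure, C1-C8 has made 42% of its change in bond order at the transition state, and C1-C8 and H2-O2 are about equally far along at the transition state. In the skeleton, C8-C4 has made 59% of its change in bond order at the transition state, and at the transition state, H2-O2 is less advanced than C8-C4. On average the four forming and breaking bonds stand at 45% of their change in bond order at the transition state. The blind forecast that the transition state would be central holds: this is a central transition state.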